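Before anything changes there are two molecules: a butadiene chain with a fluorine atom on one terminal carbon, and an aldehyde whose carbonyl carbon hangs on a cyclopropane ring.

`F/[CH:3]=[CH:4]/[CH:1]=[CH2:8].C1CC1[CH:5]=[O:2]>>F[C@H:3]1[CH:4]=[CH:1][CH2:8][O:2][C@@H:5]1C1CC1`

Partner A is `[CH2:8]=[CH:1]/[CH:4]=[CH:3]/F`, which bears C1, C3, C4 and C8, and partner B is `[O:2]=[CH:5]C1CC1`, which bears O2 and C5. The drawing closes a six-membered ring that holds one oxygen atom: C3-C5 forms and C8-O2 forms.

For the diene and the aldehyde, where the path begins, the two partners lie side by side in one complex.

Atom by atom, the IAO charge, at B3LYP-D3(BJ)/def2-SVP, in e at the reactant end of the path, then at the transition state, then at the product end: C3 0.16, 0.14, 0.17; C4 -0.20, -0.13, -0.16; C1 -0.13, -0.17, -0.15; C8 -0.29, -0.13, -0.04; C5 0.27, 0.15, 0.09; O2 -0.42, -0.44, -0.40.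

C5 is the carbonyl carbon of the aldehyde, joined to the cyclopropyl group and to O2. The calculation finds that among the labelled atoms C5 has become more negative by 0.12 e on the way to the transition state, more than any other.

C8 is the methylene end of the diene, the terminal carbon opposite the fluorine-bearing one. In the computed charges the largest shift toward positive charge among the labelled atoms on the way to the transition state is C8's: 0.16 e.

The Wiberg bond orders (IAO basis, at B3LYP-D3(BJ)/def2-SVP) of the bonds that change, again at the reactant end of the path, the transition state and the product end: C3-C5 0.00, 0.44, 0.96; C8-O2 0.01, 0.38, 0.97; C4-C1 1.10, 1.43, 1.91; C3-C4 1.82, 1.38, 1.01; C1-C8 1.90, 1.45, 1.02; C5-O2 1.86, 1.41, 0.95.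

Over the bonds that form or break (C3-C5 and C8-O2), and not over those that only change their order, the synchronicity at the transition state comes to 0.92; at 1 all of them would have gone through the same share of their change in bond order.

The reacting atoms form a ring of six atoms at the exo transition state, and both the diene chain and the carbonyl group have to change shape to get there. According to the calculation, to reach its shape at the transition state partner A needs 27.6 kcal/mol of electronic energy and partner B 13.3 kcal/mol at B3LYP-D3(BJ)/def2-SVP in the gas phase: the larger part of the distortion is partner A's. Set against this cost for the carbon chain and the aldehyde group stands an electronic interaction energy of -17.5 kcal/mol between the two distorted partners at the transition state at B3LYP-D3(BJ)/def2-SVP in the gas phase.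

The Wiberg orders of an atom's own changing bonds, summed at the reactant end of the path, then at the transition state, then at the product end: C5 (C3-C5 and C5-O2): 1.86, 1.85, 1.91, with less than 0.10 between the three; C8 (C8-O2 and C1-C8): 1.91, 1.83, 1.99, with a value at the transition state that is neither its lowest nor its highest by as much as 0.10.

For the closure of C3-C5 and C8-O2 the calculation gives a barrier of 29.0 kcal/mol in electronic energy above the separated molecules at ωB97M-V/def2-TZVP//B3LYP-D3(BJ)/def2-SVP in the gas phase.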